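Notes to self on the azide plus bromoalkyne ring closure. The forecaster thought of a three-atom partner meeting a two-atom partner in one transition state. Drawn out, the reaction is `Fc1ccc([N:1]=[N+:9]=[N-:2])cc1.C[C:5]#[C:6]Br>>C[c:5]1[n:1](-c2ccc(F)cc2)[n:9][n:2][c:6]1Br`. Reading the structures: N1 bears the fluorophenyl ring, N9 is the middle nitrogen, N2 is the free end. C5 bears the methyl group and C6 bears the bromine. Two new bonds, N1-C5 and N2-C6, close the ring of the product `C[c:5]1[c:6](Br)[n:2][n:9][n:1]1-c1ccc(F)cc1`, which has five members as drawn. For naming, partner A is `[N-:2]=[N+:9]=[N:1]c1ccc(F)cc1`, which bears N1, N2 and N9, and partner B is `C[C:5]#[C:6]Br`, which bears C5 and C6.

The forecast, in brief. The forecaster mistook N2 for the more nucleophilic end, which in an azide is the substituted nitrogen N1, and reasoned that N2 should be the more open end. It reasoned that N1 would be held back by the aryl ring it carries. The forecaster thought the bromine should make C6 the more electrophilic carbon, while the methyl group was thought to donate to C5. The forecaster concluded that N2-C6 should be the shorter and more advanced of the two new bonds, and that N1-C5 would trail it. On the barrier, the forecaster argued that the azide would have to bend and the alkyne would have to distort. It reasoned that the payoff from closing the ring would arrive only near the end. The forecaster judged that bromine would help only slightly, and that the methyl group would work slightly against. It expected an electronic cost first, and it expected an added free-energy penalty for joining two gas-phase molecules into one ordered structure. As for position, the forecaster reasoned that the reaction should be strongly exergonic yet both new bonds would still be long, so it expected a central transition state.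

Now the computed side, geometry first. The optimised saddle point has a single imaginary frequency of 402i cm-1, and the path runs in one stage. At that point I find N1-C5 measuring 2.29 Å at the transition state. The forecast of 2.30 Å for N1-C5 was 0.01 Å too long, which counts as a hit. The other new bond comes out as N2-C6 measuring 2.15 Å. On that length, the forecast of 2.15 Å for N2-C6 was exactly right, which counts as a hit. For reference, the finished ring shows N1-C5 measuring 1.37 Å at the product end of the path and N2-C6 measuring 1.35 Å.

Energies next. The convention, said once: what follows is free energy (low modes after Grimme, 1 atm) at ωB97M-V/def2-TZVP on geometries from B3LYP-D3(BJ)/def2-SVP in the gas phase wherever nothing else is named, with each barrier counted from the separated molecules. To see what the climb is made of, note that the 17.8 kcal/mol of electronic energy to distort partner A, the 11.3 kcal/mol of electronic energy to distort partner B and the electronic interaction energy of -13.0 kcal/mol between them add up to the barrier of 16.1 kcal/mol in electronic energy above the separated molecules at B3LYP-D3(BJ)/def2-SVP in the gas phase. The quantity to remember for the step is a barrier in free energy (low modes after Grimme, 1 atm) above the separated molecules at ωB97M-V/def2-TZVP//B3LYP-D3(BJ)/def2-SVP in the gas phase that comes to 34.4 kcal/mol. The blind forecast of 34.0 kcal/mol for the barrier in free energy (low modes after Grimme, 1 atm) above the separated molecules at ωB97M-V/def2-TZVP//B3LYP-D3(BJ)/def2-SVP in the gas phase was 0.4 kcal/mol too low, which counts as a hit. The overall change is a reaction energy of -57.0 kcal/mol in free energy (low modes after Grimme, 1 atm) between the separate, relaxed molecules of the two sides at ωB97M-V/def2-TZVP//B3LYP-D3(BJ)/def2-SVP in the gas phase.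

How far have the bonds come at the saddle point? A word on definitions: the bond orders are of Wiberg's kind, in the IAO basis and the charges are IAO charges, at B3LYP-D3(BJ)/def2-SVP. The calculation assigns a bond order of 0.23 for N1-C5 at the transition state and a bond order of 0.30 for N2-C6. The bonds that were already there show a bond order of 2.14 for N9-N2 and a bond order of 2.45 for C5-C6. In terms of progress, the two forming bonds have made 21% of their change in bond order on average. Where the saddle point sits along the path: the blind forecast that the transition state would be central does not hold: the saddle point is early.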